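The step as drawn: `O=[C:2]=[CH2:9].C[Si](C)(C)[C:5]#[CH:7]>>C[Si](C)(C)[C:5]1=[CH:7][CH2:9][C:2]1=O`. The step drawn here, read from left to right, is a [2+2] cycloaddition of a ketene with an alkyne to a cyclobutenone. The ketene `[CH2:9]=[C:2]=O` carries two hydrogens on its terminal carbon C9, and its central carbon C2 holds the oxygen through a carbon-oxygen double bond. The alkyne `[CH:7]#[C:5][Si](C)(C)C` is terminal: C7 carries one hydrogen, and C5 carries the trimethylsilyl group, a silicon bonded to three methyl groups. Two bonds form: C9-C7 joins the methylene end of the ketene to the hydrogen-bearing alkyne carbon, and C2-C5 joins the carbon that holds the oxygen to the silyl-bearing alkyne carbon. The C9-C2 double bond drops to a single bond, and the C5-C7 triple bond drops to a double bond. Every barrier here is an electronic energy at B3LYP-D3(BJ)/def2-SVP; no structure was relaxed in a solvent model: each such model acts on the gas-phase geometries as they are; each barrier stands above the separated molecules. This step's barrier is 23.5 kcal/mol in the gas phase and 22.2 kcal/mol in a conductor-like polarizable continuum model of acetonitrile: the change of medium shifts the barrier by -1.3 kcal/mol. With 80 steps of this class counted, the median shift of the barrier is -1.7 kcal/mol; eight of ten lie between -3.2 kcal/mol and -0.4 kcal/mol; this step, itself counted, lies within that span. If a further step of this class is in question, the estimate of the barrier in the conductor-like model of acetonitrile is the value in the gas phase less 1.7 kcal/mol; the margin that goes with the estimate is 1.5 kcal/mol, the farthest that the span runs from its median; the margin tells how well the one medium's barrier can stand in for the other's, nothing on the continuum model's accuracy; at 1.5 kcal/mol the margin is over half of the median's 1.7 kcal/mol: the rule says which way the barrier shifts rather than how far. Carried out on this step, the rule gives 23.5 kcal/mol less 1.7 kcal/mol, that is 21.8 kcal/mol; in the conductor-like model of acetonitrile the calculation finds 22.2 kcal/mol; the two lie 0.4 kcal/mol apart, inside the margin; the barrier in the gas phase, left as it is, lies 1.3 kcal/mol from the value computed in the conductor-like model of acetonitrile.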